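At the reactant end of the path, two molecules lie side by side and every bond is still the one drawn on the left: `CC(C)OC(=O)[CH:2]=[CH2:5].C[C:9](=[O:1])[O:3][OH:8]>>CC(C)OC(=O)[C@@H:2]1[CH2:5][O:8]1.C[C:9]([OH:1])=[O:3]`. As drawn, from left to right, this step is an epoxidation of an alkene by a peracid (the Prilezhaev reaction).

The two molecules on the left are the alkene `[CH2:5]=[CH:2]C(=O)OC(C)C`, the isopropyl ester of acrylic acid, and the peracid `CC(=O)OO`, peracetic acid. Take the alkene. Its double bond joins C2 and C5. C5 is the open end of the molecule, a methylene end with two hydrogens. C2 carries one hydrogen and the ester group, whose carbonyl carbon is bonded directly to C2. The isopropyl group hangs on the single-bonded oxygen of that ester.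

Now the peracid. Its chain runs from a methyl group to C9, from C9 to O3, from O3 to O8, and from O8 to H8. C9 also holds O1 by a double bond. O8 is the outer oxygen of the peroxide link, and it carries H8.

What has to happen can be read off the two sides of the drawing. O8 moves from the peracid onto the alkene. The C5-O8 bond forms and the C2-O8 bond forms, closing a three-membered ring of C2, C5 and O8. C5-C2 drops to a single bond. This ring is the epoxide on the right, `CC(C)OC(=O)[C@@H:2]1[CH2:5][O:8]1`, with the ester group still on C2 and C5 still a methylene group. As drawn, C2 is now a stereocentre.

The peracid changes as well. The O8-O3 bond breaks, and the O8-H8 bond breaks. H8 finds a new partner in the H8-O1 bond, which forms. On C9 the two oxygens swap roles: C9-O1 drops to a single bond, and O3-C9 rises to a double bond. What remains is acetic acid, `C[C:9](=[O:3])[OH:1]`, with the hydrogen on O1 and O3 as its carbonyl oxygen.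

That makes three bonds that form and two that break, with three others changing order, all in the same step. The path runs from this pair through one saddle point to the two products. How high is that saddle point, how far have these bonds come when the path reaches it, and where does that stand among steps of the same class?

Counted from the complex of the two partners, the energies are electronic, at B3LYP-D3(BJ)/def2-SVP in the gas phase; how far a bond has come is measured by the share made of its change in Wiberg bond order from end to end of the path. This step's barrier is 24.0 kcal/mol and its reaction energy -50.8 kcal/mol. The saddle point in numbers: C5-O8 1.88 Å (bond order 0.43), C2-O8 2.17 Å (bond order 0.28), H8-O1 1.58 Å (bond order 0.18), O8-H8 1.02 Å (bond order 0.68) and O8-O3 1.83 Å (bond order 0.52). On the mean the several forming and breaking bonds have come 31% of their way at the saddle point; the 120 steps of its class computed alike show a median of 28%, eight of ten between 23% and 32%: this step lies at the upper edge of that span. Up to a reaction energy of -52.6 kcal/mol, their median, these steps make up the more downhill half, with saddle points at a median of 27%; the other half at 29%: in this class the bonds have come less far at the saddle points of the more downhill steps; this step is of the less downhill half. Three classes computed alike, in the order of their median reaction energies, each with that median and with the median of how far the bonds have come at its saddle points: this step's own class, 120 steps: -52.6 kcal/mol, 28%; 94 steps of the kind a six-electron ring closure of a dienylketene to a cyclohexa-2,4-dienone: -28.2 kcal/mol, 28%; 73 steps of the kind a 1,5-shift of an acyl group between the two oxygens of an enol ester of a 1,3-dicarbonyl compound: +0.3 kcal/mol, 50%.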